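The bonds to make and break can be read from the drawn step `O=[c:5]1[o:2][n:1][c:9](-[c:6]2ccc(-c3c(F)c(F)c(F)c(F)c3F)cc2)[o:4]1>>O=[C:5]=[O:2].Fc1c(F)c(F)c(-c2cc[c:6]([N:1]=[C:9]=[O:4])cc2)c(F)c1F`: C6-N1 forms, and C6-C9, N1-O2 and C5-O4 break. As drawn, from left to right, this step is a loss of carbon dioxide from a dioxazolone to an isocyanate (the Lossen type).

The reactant is a dioxazolone, and its five-membered ring holds two carbon atoms, two oxygen atoms and one nitrogen atom. Within the ring, C5 is bound to O2 and O4, O2 to N1, N1 to C9, and C9 to O4. Outside the ring, C5 carries a carbonyl oxygen, which has no label. C9 carries a benzene ring, attached through its carbon C6, while N1, O2 and O4 carry no substituent. At the position para to C6, that benzene ring bears a pentafluorophenyl group, with its five fluorine atoms on the outer ring. No atom on either side of the drawing has a formal charge.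

The product side has two molecules. One is carbon dioxide, built from C5, O2 and the carbonyl oxygen of the reactant, and in it O2-C5 rises to a double bond. The other is the isocyanate, in which N1 stands on the benzene ring at C6 and the chain N1, C9, O4 runs straight from the old ring. There, C9-O4 rises to a double bond. The aryl carbon C6 passes from C9 to its ring neighbour N1.

Each reaction energy is taken between the separate, relaxed molecules of the two sides; all energies are electronic energies in the gas phase; the geometries come from B3LYP-D3(BJ)/def2-SVP and stay the same at both levels. From M06-2X/def2-TZVP to ωB97M-V/def2-TZVP this step's reaction energy goes from -40.2 kcal/mol to -38.6 kcal/mol; the shift is +1.6 kcal/mol. Within the class, over 256 counted steps, the median shift is +1.6 kcal/mol, with eight of ten between +1.4 kcal/mol and +1.9 kcal/mol; among those counted, this step lies inside that span. For a further step in this class, add 1.6 kcal/mol to its reaction energy at M06-2X/def2-TZVP to estimate the one at ωB97M-V/def2-TZVP, allowing 0.3 kcal/mol, as far as that span reaches from the median; the margin is on the shift between the two levels alone, not on how accurate either level is. Worked on this step, -40.2 kcal/mol plus 1.6 kcal/mol makes -38.6 kcal/mol: the value at ωB97M-V/def2-TZVP, to the tenth.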